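`C[C:3](C)=[N+:6](c1ccccc1Cl)[BH3-:8]`

Student: When people quote "the barrier" for a step like this one, which number do they mean?

Tutor: Let us begin with the drawing. C3 carries two methyl groups and is drawn double-bonded to N6, which bears a formal positive charge. N6 also carries an ortho-chlorophenyl ring and B8, which bears a formal negative charge and three hydrogens, H8 among them. Here is the whole reaction: `C[C:3](C)=[N+:6](c1ccccc1Cl)[BH3-:8]>>C[CH:3](C)[N:6](c1ccccc1Cl)[BH2:8]`. Reading across, the H8-C3 bond forms, the B8-H8 bond breaks, C3-N6 drops to a single bond, and the formal charges are gone on the right.

The step drawn here, read from left to right, is a hydride shift from boron to carbon in the Lewis adduct of a borane and an imine. The step starts from the Lewis adduct of the borane and the imine, and the B-N bond stays; this calculation treats that adduct alone, in the gas phase.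

The forecaster pictured H8 travelling across a cyclic arrangement of B8, N6 and C3. It reasoned that this geometry would cost energy at the saddle point. It reasoned that H8 would already be held close to C3 and that the charge separation would ease during the transfer. The forecaster reasoned that the methyl groups would make C3 somewhat less electrophilic and that the ortho-chlorophenyl ring would keep it electrophilic. The forecaster judged that these effects would pull against each other in the barrier.

The forecaster expected the whole step to run clearly downhill. It reasoned that a strong H8-C3 bond would replace a weaker B8-H8 bond. It reasoned that the formal charges would disappear and that donation from the nitrogen lone pair into the empty orbital on boron would add stabilization.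

So how high is the climb? Barriers are counted from the reactant at its lowest located minimum; unless something else is named they are given in electronic energy, in the gas phase, at ωB97M-V/def2-TZVP//B3LYP-D3(BJ)/def2-SVP. The calculation gives the step a 25.3 kcal/mol barrier in electronic energy above the reactant at its lowest located minimum at ωB97M-V/def2-TZVP//B3LYP-D3(BJ)/def2-SVP in the gas phase. The blind forecast of 22.0 kcal/mol for the barrier in electronic energy above the reactant at its lowest located minimum at ωB97M-V/def2-TZVP//B3LYP-D3(BJ)/def2-SVP in the gas phase was 3.3 kcal/mol too low.

Now the starting point of the count. Taken from the first minimum of the path itself, the climb comes out as a 25.3 kcal/mol barrier in electronic energy above the minimum at the reactant end of the path at ωB97M-V/def2-TZVP//B3LYP-D3(BJ)/def2-SVP in the gas phase.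

Next come other methods on the same geometries: the barrier in electronic energy above the reactant at its lowest located minimum in the gas phase, always with the saddle point and the minima on both sides as optimised at B3LYP-D3(BJ)/def2-SVP, comes to 25.1 kcal/mol at B3LYP-D3(BJ)/def2-SVP, 23.6 kcal/mol at PBE0-D3(BJ)/def2-SVP, 23.8 kcal/mol at PBE0-D3(BJ)/def2-TZVP and 25.3 kcal/mol at ωB97M-V/def2-TZVP. Two of those values can also be written as shifts. Going from B3LYP-D3(BJ)/def2-SVP to PBE0-D3(BJ)/def2-SVP//B3LYP-D3(BJ)/def2-SVP, in electronic energy in the gas phase, lowers the barrier, counted from the reactant at its lowest located minimum, by 1.5 kcal/mol, and going from B3LYP-D3(BJ)/def2-SVP to PBE0-D3(BJ)/def2-TZVP//B3LYP-D3(BJ)/def2-SVP, in electronic energy in the gas phase, lowers the barrier, counted from the reactant at its lowest located minimum, by 1.3 kcal/mol.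

Last comes the medium. Going from the gas phase to a conductor-like polarizable continuum model of acetonitrile at B3LYP-D3(BJ)/def2-SVP, in electronic energy, raises the barrier, counted from the reactant at its lowest located minimum, by 3.8 kcal/mol, and going from the gas phase to the SMD (solvation model based on density) continuum model of acetonitrile at B3LYP-D3(BJ)/def2-SVP, in electronic energy, raises the barrier, counted from the reactant at its lowest located minimum, by 4.8 kcal/mol. Then the second solvent: going from the gas phase to a conductor-like polarizable continuum model of toluene at B3LYP-D3(BJ)/def2-SVP, in electronic energy, raises the barrier, counted from the reactant at its lowest located minimum, by 2.0 kcal/mol, and going from the gas phase to the SMD (solvation model based on density) continuum model of toluene at B3LYP-D3(BJ)/def2-SVP, in electronic energy, raises the barrier, counted from the reactant at its lowest located minimum, by 2.5 kcal/mol.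

And where does the step lead? The step has a reaction energy of -23.8 kcal/mol in electronic energy between the minima at the two ends of the path at ωB97M-V/def2-TZVP//B3LYP-D3(BJ)/def2-SVP in the gas phase. The two sides show a reaction energy of -23.7 kcal/mol in electronic energy between the separate, relaxed molecules of the two sides at ωB97M-V/def2-TZVP//B3LYP-D3(BJ)/def2-SVP in the gas phase. The same path also has a reaction energy of -23.5 kcal/mol in electronic energy between the minima at the two ends of the path at B3LYP-D3(BJ)/def2-SVP in the gas phase. The blind forecast of -30.0 kcal/mol for the reaction energy in electronic energy between the separate, relaxed molecules of the two sides at ωB97M-V/def2-TZVP//B3LYP-D3(BJ)/def2-SVP in the gas phase was 6.3 kcal/mol too low.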